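Here is the reaction as drawn: `C/[N:7]=[CH:3]/[CH:5]=[C:4](/c1ccoc1)[CH3:2]>>C[NH:7]/[CH:3]=[CH:5]\[C:4](c1ccoc1)=[CH2:2]`. What sits at the reacting atoms? N7 carries a methyl group and is joined by a double bond to C3, and C3 bears one hydrogen. C5 also bears one hydrogen and links C3 to C4. C4 carries a furan ring and the methyl carbon C2, and C2 holds the migrating hydrogen H2.

The step drawn here, read from left to right, is a [1,5] sigmatropic shift of hydrogen from a methyl group, cis to the imine carbon and facing the lone pair of nitrogen, to the nitrogen of a 1-azadiene, giving a dienamine.

Which bonds change, then? You can read them along the chain from C2 to N7. H2-C2 breaks and H2-N7 forms. C2-C4 rises to a double bond, and C4-C5 drops to a single bond. C5-C3 rises to a double bond, and C3-N7 drops to a single bond.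

What is new in the product, `[CH2:2]=[C:4](/[CH:5]=[CH:3]\[NH:7]C)c1ccoc1`? N7 now bears a hydrogen beside its methyl group, and C2 has become a methylene end with two hydrogens.

Electronic energies in the gas phase, barriers from the reactant at its lowest located minimum; both levels on geometries from B3LYP-D3(BJ)/def2-SVP. 26.5 kcal/mol at B3LYP-D3(BJ)/def2-SVP, 30.7 kcal/mol at ωB97M-V/def2-TZVP: this step's barrier moves by +4.2 kcal/mol between the two. In its class 193 steps are computed alike, median move +4.1 kcal/mol; eight of ten are found in the span from +3.4 kcal/mol to +4.7 kcal/mol: this step lies inside that span. Take the barrier at B3LYP-D3(BJ)/def2-SVP of a next step computed alike and add the median of its class; the barrier at ωB97M-V/def2-TZVP should lie within 0.7 kcal/mol of that: among the steps counted the allowance covered eight of ten or more. The bare distance between this step's two barriers is 4.2 kcal/mol; with the median added the sum reads 30.6 kcal/mol and misses by 0.1 kcal/mol: within the allowance. This step is itself among the 193 steps counted.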